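Student: When these two molecules join, what happens to the bonds along the way, and how high is the climb?

Let us start at the reactant end, with both molecules still intact. One is `CC[CH:6]=[N+:1]=[N-:4]`: an ethyl group on C6, then the chain C6, N1, N4, drawn with a positive formal charge on N1 and a negative one on N4. The other is `C[C:8]1=[C:2](C)C(=O)OC1=O`, a ring of five atoms as drawn, holding two carbonyl groups joined through an oxygen, and the double bond C8-C2 with a methyl group on each of its carbons. The product is `CC[C@@H:6]1[N:1]=[N:4][C@@:2]2(C)C(=O)OC(=O)[C@@:8]12C`.

Set the drawings side by side and the changes can be read off. C6-C8 forms and N4-C2 forms. C8-C2 drops to a single bond, and C6-N1 drops to a single bond as well. The three atoms of the chain and the two alkene carbons are thus the reacting atoms, and at the transition state they make up a ring of five atoms. In the product the new ring shares C8-C2 with the anhydride ring, and each of these two carbons keeps its methyl group.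

That leaves several questions open. Is there an intermediate on the way? Where on the path does the transition state lie? How far has each of the two new bonds come at a given point? How high is the barrier?

Two conventions are needed to read what comes next. For the energies, barriers are counted from the complex of the two partners; unless something else is named they are given in electronic energy, in the gas phase, at B3LYP-D3(BJ)/def2-SVP. For the bonds, the bond orders are of Wiberg's kind, in the IAO basis.

On the matter of an intermediate, the path runs in one stage.

Now walk along it. At the start of the stretch, look at the two gaps that have to close, from C6 to C8 and from N4 to C2: at 1% of the stretch of the path in which the bonds change the electronic energy at B3LYP-D3(BJ)/def2-SVP in the gas phase is 5.5 kcal/mol above the complex of the two partners, with C6-C8 at 2.72 Å (bond order 0.06), N4-C2 at 2.68 Å (0.05).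

Next, ask where the top is. In the calculation the transition state comes at 43% of the stretch of the path in which the bonds change, and judged by how far the bond changes have come, the transition state is early.

Just past the top, look again at the same two gaps and at the bond orders across them: at 49% of the stretch of the path in which the bonds change the electronic energy at B3LYP-D3(BJ)/def2-SVP in the gas phase is 14.7 kcal/mol above the complex of the two partners, with C6-C8 at 2.12 Å (bond order 0.46), N4-C2 at 2.20 Å (0.35).

How far along does each new bond get to the midpoint of its own change? The computed path has an entry for each. C6-C8 reaches half of its change at 50% of the stretch of the path in which the bonds change. N4-C2 reaches half of its change at 59% of that stretch.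

What remains is your question about the climb. The saddle point of the optimised path stands for a barrier of 15.1 kcal/mol in electronic energy above the complex of the two partners at B3LYP-D3(BJ)/def2-SVP in the gas phase. With the energy taken again on the same geometries, the result is a barrier of 16.4 kcal/mol in electronic energy above the complex of the two partners at ωB97M-V/def2-TZVP//B3LYP-D3(BJ)/def2-SVP in the gas phase.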